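The forecaster could see the drawn structures, the list of bonds that change, and the method that was to be used; it saw nothing of the energies or geometries that come out of it. The starting material is `CONN(C)C`, with labels `C[N:6](C)[NH:8][O:7][CH3:1]`. A methoxy group sits on N8 through O7, and N8 also carries the dimethylamino nitrogen N6. The products are dimethylamine, `C[NH:6]C`, and a small charged-apart fragment, `[H]/[N:8]=[O+:7]\[CH2-:1]`, drawn with a negative carbon C1 next to a positive oxygen O7. Three bonds must change as drawn. C1-H1 breaks. N6-N8 breaks. N6-H1 forms. The atoms H1, C1, O7, N8 and N6 close a ring of five at the transition state.

From this the forecaster reasoned that the hydrogen had to come off a saturated methyl carbon. It thought such a carbon should give up its hydrogen reluctantly. The forecaster judged that a ring of five would be a poorer arrangement for the transfer than a ring of six. It reasoned that N6 would become ready to take the hydrogen only as its bond to N8 gave way. The forecaster pictured the charged-apart fragment as a costly species to make from a neutral molecule, so it expected the reaction to run strongly against the energy gradient. The forecaster concluded that the transition state should therefore lie late and look like the products. It expected the bond from carbon to hydrogen to be stretched beyond a normal bond, and it expected the new bond from nitrogen to hydrogen to be already close to its final length. The forecaster inferred that the barrier should be high.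

Now to what the calculation gives, geometry to begin with. The starting molecule has a C1-H1 distance of 1.10 Å at the reactant end of the path and an N6-N8 distance of 1.44 Å. At the saddle point the calculation finds N6-H1 at 1.13 Å and C1-H1 at 1.71 Å and N6-N8 at 1.96 Å at the transition state. For reference, the finished amine shows an N6-H1 distance of 1.02 Å at the product end of the path.

How far has each bond gone at that point? A word on the yardstick is needed here: the charges are IAO charges and the bond orders are of Wiberg's kind, in the IAO basis, at B3LYP-D3(BJ)/def2-SVP. By this yardstick N6-H1 has made 71% of its change in bond order at the transition state, and C1-H1 has made 72% of its change in bond order. For the bond between the two nitrogens, N6-N8 has made 53% of its change in bond order. The calculation also states that along the path N6-H1 and C1-H1 change together, and that the path has a single stage. The charge on the carbon tells its own part: the calculation gives C1 with a charge of -0.19 e at the reactant end of the path and then C1 with a charge of -0.42 e at the transition state.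

Then the energies, and the convention for them: energies are given in electronic energy at ωB97M-V/def2-TZVP//B3LYP-D3(BJ)/def2-SVP in the gas phase, unless something else is named, and a barrier is counted from the minimum at the reactant end of the path. For the climb the calculation gives a barrier of 70.5 kcal/mol in electronic energy above the minimum at the reactant end of the path at ωB97M-V/def2-TZVP//B3LYP-D3(BJ)/def2-SVP in the gas phase. Across the whole step it gives a reaction energy of 42.5 kcal/mol in electronic energy between the minima at the two ends of the path at ωB97M-V/def2-TZVP//B3LYP-D3(BJ)/def2-SVP in the gas phase.

That leaves the items of the forecast, one at a time. On the position of the saddle point: the blind forecast that the transition state would be late holds: the transition state is late. On the new bond to nitrogen: the blind forecast of 1.25 Å for N6-H1 at the transition state came out 0.12 Å too long, which counts as a hit. On the bond from carbon to hydrogen: the forecast of 1.45 Å for C1-H1 came out 0.26 Å too short. On the height of the climb: the blind forecast of 52.0 kcal/mol for the barrier in electronic energy above the minimum at the reactant end of the path at ωB97M-V/def2-TZVP//B3LYP-D3(BJ)/def2-SVP in the gas phase came out 18.5 kcal/mol too low.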